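In `C/[C:9](c1c(F)c(F)c(F)c(F)c1F)=[S+:4]\[O-:8]` the carbon C9 carries a methyl group and a pentafluorophenyl ring, and it is double-bonded to S4, which bears O8. In `C/[C:9](c1ccc(Cl)cc1)=[S+:4]\[O-:8]` a 4-chlorophenyl ring stands on C9 in place of the pentafluorophenyl ring. The partner in both reactions is `N#C[C:7]#[C:3]C#N`, whose triple bond C7-C3 has a cyano group at each end. The reaction of the pentafluorophenyl member is drawn as `C/[C:9](c1c(F)c(F)c(F)c(F)c1F)=[S+:4]\[O-:8].N#C[C:7]#[C:3]C#N>>C[C@@:9]1(c2c(F)c(F)c(F)c(F)c2F)[S:4][O:8][C:3](C#N)=[C:7]1C#N`. C9-C7 and O8-C3 form, and a five-membered ring of C9, S4, O8, C3 and C7 closes. C9-S4 drops to a single bond, and C7-C3 is drawn as a double bond in the ring. The varied group stands directly on C9, an atom of the new bond C9-C7.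

The forecaster reasoned that the two cyano groups would make the alkyne a strongly electron-poor partner. It reasoned that the main frontier interaction would run from the filled orbital of the aryl-bearing molecule to the empty orbital of the alkyne. Density at C9 should lower the barrier, and loss of density there should raise it. The forecaster thought that a 4-chlorophenyl ring would withdraw only mildly and could still push some density toward C9. The forecaster reasoned that the five fluorines of the other ring would pull density away and weaken the match with the alkyne. The forecaster reasoned that the two ortho fluorines would also meet C7 and its cyano group with added repulsion. The forecaster expected the 4-chlorophenyl member to have the lower barrier, and it guessed how large the gap would be.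

Barriers are counted from the separated molecules; unless something else is named they are given in electronic energy, in the gas phase, at ωB97M-V/def2-TZVP//B3LYP-D3(BJ)/def2-SVP. The blind forecast that the 4-chlorophenyl member would have the lower barrier holds: the barrier in electronic energy above the separated molecules at ωB97M-V/def2-TZVP//B3LYP-D3(BJ)/def2-SVP in the gas phase for the pentafluorophenyl member, 18.1 kcal/mol, is higher than that for the 4-chlorophenyl member, 15.4 kcal/mol. On the size of the gap, the blind forecast of 2.0 kcal/mol for the gap by which the 4-chlorophenyl member would lie below the other, both barriers taken in electronic energy above the separated molecules at ωB97M-V/def2-TZVP//B3LYP-D3(BJ)/def2-SVP in the gas phase, came out 0.7 kcal/mol too small, which counts as a hit. Read from one member to the other, the barrier in electronic energy above the separated molecules at ωB97M-V/def2-TZVP//B3LYP-D3(BJ)/def2-SVP in the gas phase of the 4-chlorophenyl member lies 2.7 kcal/mol below that of the pentafluorophenyl member.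

The next bond to ask about is C9-C7, the one that ends on the varied carbon. The optimised structures have 2.44 Å for C9-C7 and 1.87 Å for O8-C3 at the transition state of the pentafluorophenyl member, against 2.49 Å for C9-C7 and 1.86 Å for O8-C3 at the transition state of the 4-chlorophenyl member. Set directly side by side, C9-C7 at the transition state of the pentafluorophenyl member, 2.44 Å, is shorter than that bond at the transition state of the 4-chlorophenyl member, 2.49 Å. The bond orders are of Wiberg's kind, in the IAO basis, at B3LYP-D3(BJ)/def2-SVP. On the remaining distance and on the progress of both new bonds, the two members are about the same in the O8-C3 distance, the share of its change in bond order that C9-C7 has made and the share of its change in bond order that O8-C3 has made, all at the transition state. As to the position of the saddle point along the path, the transition state is early in both members.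

The step ends at the rings `C[C@@]1(c2c(F)c(F)c(F)c(F)c2F)SOC(C#N)=C1C#N` and `C[C@@]1(c2ccc(Cl)cc2)SOC(C#N)=C1C#N`, and the reaction energy in electronic energy between the separate, relaxed molecules of the two sides at ωB97M-V/def2-TZVP//B3LYP-D3(BJ)/def2-SVP in the gas phase for the 4-chlorophenyl member, -49.9 kcal/mol, is lower than that for the pentafluorophenyl member, -48.0 kcal/mol. One further comparison concerns the method used for the geometries: the barrier in electronic energy above the separated molecules at B3LYP-D3(BJ)/def2-SVP in the gas phase for the 4-chlorophenyl member, 6.6 kcal/mol, is lower than that for the pentafluorophenyl member, 8.8 kcal/mol.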